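In `[H]/N=[CH:5]/[C:4](=C)/[CH:3]=[N:1]/N>>[H]/N=[CH:5]/[N:1](N)[CH:3]=[C:4]=C`, the bond C5-N1 has to be made and the bond C4-C5 has to be broken. What is called its class here: steps of two public data sets, computed anew, whose bonds form, break and change in order between the same elements and in the same pattern as this one's. The reactant `[H]/N=[CH:5]/[C:4](=C)/[CH:3]=[N:1]/N` is an open chain with one branch point and carries no formal charge. C4 is that branch point: it holds a terminal methylene group through a double bond and has single bonds to C3 and to C5. C3 bears one hydrogen and is doubly bonded to N1, and N1 carries an amino group, giving a hydrazone at this end of the molecule. C5 also bears one hydrogen and is doubly bonded to an imine nitrogen, which bears a hydrogen of its own. Along the chain, C4 and C3 stand between C5 and N1. The unit that changes its position is C5 with its hydrogen and its imine nitrogen, and it keeps both of these as it passes from C4 to N1. In the same step, C4-C3 rises to a double bond and C3-N1 drops to a single bond. At the saddle point, the reacting atoms C5, C4, C3 and N1 form a ring of four atoms. The product `[H]/N=[CH:5]/[N:1](N)[CH:3]=[C:4]=C` is again an open chain, and it is an allene: C4 now has double bonds to C3 and to the methylene carbon and bears no other group. N1 now bears three single bonds, to C3, to C5 and to the amino group, which makes the imine unit part of an amidine. Barriers from the minimum at the reactant end of the path, in electronic energy, in the gas phase, on geometries optimised at B3LYP-D3(BJ)/def2-SVP. Between B3LYP/def2-SVP and B3LYP-D3(BJ)/def2-SVP this step's barrier moves by -0.3 kcal/mol: from 69.1 kcal/mol to 68.8 kcal/mol. Eight of ten of the 282 steps of its class computed alike show a move between -0.8 kcal/mol and +0.5 kcal/mol, with a median of -0.1 kcal/mol: this step lies inside that span. A small median move, -0.1 kcal/mol: what counts on a next step of this class computed alike is the allowance, 0.7 kcal/mol around the barrier at B3LYP/def2-SVP with the median added: it held in eight of ten or more of these steps. This step's own sum, 69.0 kcal/mol, misses its barrier at B3LYP-D3(BJ)/def2-SVP by 0.2 kcal/mol: within the allowance; with nothing added the two barriers lie 0.3 kcal/mol apart; this step is itself among the 282 steps counted.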